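`C=C1C/[C:3]1=[N:9]/[CH:2]=O`

Notes for later: a formyl group sits on N9, and N9 is tied by a double bond to C3, a carbon of a small carbocycle: `C=C1C/[C:3]1=[N:9]/[CH:2]=O>>C=C1C[CH:3]1[N:9]=[C:2]=O`. In this step a carbon-hydrogen bond forms, a carbon-hydrogen bond breaks, a carbon-nitrogen single bond becomes a double bond and a carbon-nitrogen double bond becomes a single bond; the steps of its class, steps that start from one molecule, taken from two public data sets and computed anew, all share this pattern of bonds between the same elements. For the class it counts which bonds change and which of them share an atom, nothing else in the molecule; no member has more than 8 non-hydrogen atoms.

The reactant is an imine whose nitrogen carries that formyl group. Its ring has three carbons: a methylene carbon, a carbon carrying an exocyclic methylene group, and the imine carbon. That imine carbon is C3: as drawn it has both other ring carbons as neighbours, N9 as its third neighbour, and no hydrogen. N9 is bonded to C3 and C2 and to nothing else. C2 carries a double-bonded oxygen and H2, the one hydrogen on any of the atoms that react. C2 and C3 are both bonded to N9 and have no bond to each other. Now the changes: C2-H2 breaks and C3-H2 forms, which puts H2 on the ring. C2-N9 rises to a double bond, and C3-N9 drops to a single bond. At the saddle point, C3, N9, C2 and H2 form a ring of four atoms. New in the product is an isocyanate group on the ring, with C2 double-bonded to both N9 and oxygen and bearing no hydrogen, while C3 now bears the former H2.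

The two barriers are taken from the minimum at the reactant end of the path; one level serves throughout, B3LYP-D3(BJ)/def2-SVP, for geometries and harmonic frequencies too; free energies are for an ideal gas at 1 atm, 298.15 K; in this class one molecule passes through the saddle point. To reach a free energy of activation the electronic barrier is corrected for zero-point energy, for thermal enthalpy and, through minus the temperature times its change, for entropy. This step has an electronic barrier of 59.1 kcal/mol; in free energy it stands at 57.2 kcal/mol: a correction of -1.9 kcal/mol. Counted over 46 of the class's steps, the correction has a median of -3.7 kcal/mol; the middle four fifths reach from -4.7 kcal/mol to -2.5 kcal/mol; the step told here lies over that range. The rule to carry over: electronic barrier less 3.7 kcal/mol gives the barrier in free energy, within 1.2 kcal/mol for at least four in five counted steps. Checked on this step itself: 55.4 kcal/mol from the rule, 57.2 kcal/mol from the calculation, a distance of 1.8 kcal/mol, outside the margin.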